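Let us put the step on the board: `C[C:9]1=[C:7](CC#N)[C@H:6]2CC[C@@H:3]1[C:4]2=[O:1]>>C[C:9]1=[CH:3]CC[CH:6]=[C:7]1CC#N.[C-:4]#[O+:1]`. We read the left side as drawn. C9 carries a methyl group, and its double-bond partner C7 carries the cyanomethyl group, a methylene carbon bearing the cyano group. C3 and C6 are the bridgehead carbons, each with one hydrogen. A six-membered ring runs through C3, C9, C7, C6 and two methylene carbons, and the carbonyl carbon C4, with its oxygen O1, bridges C3 and C6.

On the right side the bridge has gone. C6-C4 breaks and C3-C4 breaks, C6-C7 rises to a double bond, C9-C3 rises to a double bond, C4-O1 rises to a triple bond, and C7-C9 drops to a single bond. As drawn, from left to right, this step is a cheletropic loss of carbon monoxide from a cyclic ketone to a diene.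

How high does the saddle point of this step stand, and how much does that number differ from one level to the next? The saddle point and the minima on both sides are optimised at B3LYP-D3(BJ)/def2-SVP, and every other level is a single point on those geometries. The level is B3LYP-D3(BJ)/def2-SVP in the gas phase and the energies are given in electronic energy, unless something else is named; a barrier is counted from the reactant at its lowest located minimum.

We start with the geometry's own level, where the calculation has a barrier in electronic energy above the reactant at its lowest located minimum at B3LYP-D3(BJ)/def2-SVP in the gas phase that comes to 36.1 kcal/mol. Next on the board comes a barrier in electronic energy above the reactant at its lowest located minimum at B3LYP/def2-SVP//B3LYP-D3(BJ)/def2-SVP in the gas phase that comes to 36.9 kcal/mol. For the remaining level we write down a barrier in electronic energy above the reactant at its lowest located minimum at B3LYP-D3(BJ)/def2-TZVP//B3LYP-D3(BJ)/def2-SVP in the gas phase that comes to 33.3 kcal/mol.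

Now the other end of the step, with the ring diene and carbon monoxide as separate molecules. The geometry's own level puts there a reaction energy in electronic energy between the separate, relaxed molecules of the two sides at B3LYP-D3(BJ)/def2-SVP in the gas phase that comes to 12.2 kcal/mol. Next comes a reaction energy in electronic energy between the separate, relaxed molecules of the two sides at B3LYP/def2-SVP//B3LYP-D3(BJ)/def2-SVP in the gas phase that comes to 8.2 kcal/mol. The remaining level gives a reaction energy in electronic energy between the separate, relaxed molecules of the two sides at B3LYP-D3(BJ)/def2-TZVP//B3LYP-D3(BJ)/def2-SVP in the gas phase that comes to 6.3 kcal/mol.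

How far does each single point on the barrier stand from the geometry's own level? Set against B3LYP-D3(BJ)/def2-SVP, B3LYP/def2-SVP//B3LYP-D3(BJ)/def2-SVP moves the barrier, counted from the reactant at its lowest located minimum, by 0.8 kcal/mol, which counts as about the same, both in electronic energy in the gas phase. And for the remaining level, set against B3LYP-D3(BJ)/def2-SVP, B3LYP-D3(BJ)/def2-TZVP//B3LYP-D3(BJ)/def2-SVP lowers the barrier, counted from the reactant at its lowest located minimum, by 2.8 kcal/mol, both in electronic energy in the gas phase.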